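`O=C[C:6](/[CH:9]=[CH:7]/CCCC[CH:5]=[CH2:2])=[CH2:3]`

I start with the drawing. C6 carries the aldehyde group and is double-bonded to the methylene end C3. C6 is also joined to C9, and C9 is double-bonded to C7. C7 bears a chain of four methylene groups. That chain ends at C5, which is double-bonded to the methylene end C2.

Here is the step: `O=C[C:6](/[CH:9]=[CH:7]/CCCC[CH:5]=[CH2:2])=[CH2:3]>>O=C[C:6]1=[CH:9][C@@H:7]2CCCC[C@@H:5]2[CH2:2][CH2:3]1`.

The step drawn here, read from left to right, is an intramolecular Diels-Alder reaction.

I count the changes. Two bonds form, C7-C5 and C3-C2. C6-C3 drops to a single bond. C7-C9 drops to a single bond. C5-C2 drops to a single bond. C9-C6 rises to a double bond. The aldehyde group stays on C6. In the product, C3, C6, C9, C7, C5 and C2 make up a new ring of six atoms, and the chain closes a second ring of six. The ring fusion at the saddle point is cis.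

The saddle point and the minima on both sides were optimised at B3LYP-D3(BJ)/def2-SVP. Every other level here is a single point on those geometries. So I have three questions. How high is the barrier at the geometry's own level? What do the other levels give for the same structures? How far does each one differ from the geometry's own level?

The setting, unless another is named: electronic energy, B3LYP-D3(BJ)/def2-SVP, the gas phase, with a barrier measured from the reactant at its lowest located minimum.

I take the geometry's own level now. The calculation arrives at a barrier that comes to 15.2 kcal/mol above the reactant at its lowest located minimum, in electronic energy at B3LYP-D3(BJ)/def2-SVP in the gas phase.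

Now I go through the other levels, one at a time. The same structures carry a barrier that comes to 23.7 kcal/mol above the reactant at its lowest located minimum, in electronic energy at B3LYP/6-31G(d)//B3LYP-D3(BJ)/def2-SVP in the gas phase. Next comes a barrier that comes to 18.3 kcal/mol above the reactant at its lowest located minimum, in electronic energy at B3LYP-D3(BJ)/def2-TZVP//B3LYP-D3(BJ)/def2-SVP in the gas phase. I move on to the range-separated functionals and find a barrier that comes to 18.8 kcal/mol above the reactant at its lowest located minimum, in electronic energy at ωB97X-D/def2-SVP//B3LYP-D3(BJ)/def2-SVP in the gas phase. The last single point yields a barrier that comes to 21.4 kcal/mol above the reactant at its lowest located minimum, in electronic energy at ωB97M-V/def2-TZVP//B3LYP-D3(BJ)/def2-SVP in the gas phase.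

Now the other end of the path. What energy separates the reactant from the product? I keep the same order of levels. The step carries a reaction energy that comes to -45.7 kcal/mol between the reactant and the product, each at its lowest located minimum, in electronic energy at B3LYP-D3(BJ)/def2-SVP in the gas phase. The next level assigns it a reaction energy that comes to -38.7 kcal/mol between the reactant and the product, each at its lowest located minimum, in electronic energy at B3LYP/6-31G(d)//B3LYP-D3(BJ)/def2-SVP in the gas phase. After that I write down a reaction energy that comes to -38.9 kcal/mol between the reactant and the product, each at its lowest located minimum, in electronic energy at B3LYP-D3(BJ)/def2-TZVP//B3LYP-D3(BJ)/def2-SVP in the gas phase. Then I note a reaction energy that comes to -54.0 kcal/mol between the reactant and the product, each at its lowest located minimum, in electronic energy at ωB97X-D/def2-SVP//B3LYP-D3(BJ)/def2-SVP in the gas phase. The final entry for this step is a reaction energy that comes to -47.3 kcal/mol between the reactant and the product, each at its lowest located minimum, in electronic energy at ωB97M-V/def2-TZVP//B3LYP-D3(BJ)/def2-SVP in the gas phase.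

Now I set each barrier beside the geometry's own level, in the same order. For this saddle point, with B3LYP-D3(BJ)/def2-SVP as the reference, B3LYP/6-31G(d)//B3LYP-D3(BJ)/def2-SVP gives a barrier, counted from the reactant at its lowest located minimum, that is 8.5 kcal/mol higher, in electronic energy in the gas phase. I take the next one for the same step, and with B3LYP-D3(BJ)/def2-SVP as the reference, B3LYP-D3(BJ)/def2-TZVP//B3LYP-D3(BJ)/def2-SVP gives a barrier, counted from the reactant at its lowest located minimum, that is 3.1 kcal/mol higher, in electronic energy in the gas phase. Turning to the range-separated functionals, with B3LYP-D3(BJ)/def2-SVP as the reference, ωB97X-D/def2-SVP//B3LYP-D3(BJ)/def2-SVP gives a barrier, counted from the reactant at its lowest located minimum, that is 3.6 kcal/mol higher, in electronic energy in the gas phase. For the last of the four, with B3LYP-D3(BJ)/def2-SVP as the reference, ωB97M-V/def2-TZVP//B3LYP-D3(BJ)/def2-SVP gives a barrier, counted from the reactant at its lowest located minimum, that is 6.2 kcal/mol higher, in electronic energy in the gas phase.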